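On seeing `CC(C)=C(O)NC(N)=O` beside `[H]/N=C(/O)C(C)(C)C(N)=O`, the forecaster thought of a carbamoyl group that shifts within one molecule from nitrogen to carbon. The forecaster reasoned that the migrating carbon and the carbon receiving it stand only two atoms apart, so the shift would need a compact ring of four atoms. The forecaster argued that the oxygen and nitrogen substituents on the enol carbon should push electron density toward the dimethyl-bearing carbon, and that the carbonyl oxygen and the amino group of the migrating unit should help to take up that charge, though it was mistaken about the amino group, which is a π donor to the carbonyl. Against this, the forecaster judged that orbital alignment in a ring of four would be poor, and that the two methyl groups would get in the way of the new bond. The forecaster concluded that these drawbacks should set the height of the barrier it named. For the geometry, the forecaster reasoned that the forming and the breaking bond share one carbon, so the bridging group should stand at nearly equal distances from both neighbours, with the forming contact expected to be the somewhat longer one. The forecaster thought that the energy change between the two sides would be small, so it expected a central transition state.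

The labelled reaction is `C[C:3](C)=[C:6](O)[NH:7][C:2](N)=O>>[H]/[N:7]=[C:6](/O)[C:3](C)(C)[C:2](N)=O`. Read off the drawn structures, C2-C3 forms and N7-C2 breaks. In the reactant C6 and C3 share a double bond and N7 carries a hydrogen and the carbamoyl carbon C2. In the product C3 is quaternary, bearing two methyl groups, C2 and C6, and the double bond stands between N7 and C6. The reacting atoms C2, C3, C6 and N7 make up the ring of four.

For the geometry of the saddle point the calculation gives C2-C3 at 2.25 Å and N7-C2 at 2.01 Å at the transition state. To describe the bonding there a convention is needed: bond orders are Wiberg bond orders in the IAO basis and charges are IAO charges, at B3LYP-D3(BJ)/def2-SVP on the data set's geometries. The calculation then finds C2-C3 with a bond order of 0.25 at the transition state and N7-C2 with a bond order of 0.35. The two bonds of the backbone appear as N7-C6 with a bond order of 1.20 and C6-C3 with a bond order of 1.29. On how far each changing bond has come: C2-C3 has made 27% of its change in bond order, and N7-C2 has made 68% of its change in bond order. On the average of the two: the two forming and breaking bonds have made 47% of their change in bond order on average. The calculation also gives a synchronicity of 0.57 at the transition state. The charges it places on the ring atoms are 0.49 e on C2 at the transition state, -0.60 e on N7 and -0.08 e on C3.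

The question of height comes next, and with it a convention: unless something else is named, an energy here is an electronic energy at B3LYP-D3/TZVP in the gas phase, and a barrier is counted from the reactant as the data set optimised it on its own. The RGD1 data set gives the energies, at B3LYP-D3/TZVP; ours, on the set's geometries, are the bond orders and charges, at B3LYP-D3(BJ)/def2-SVP; the set assigned the saddle point to this reaction with a trained classifier, and it reports no path followed from it at a DFT level. The calculation gives a barrier of 68.3 kcal/mol in electronic energy at B3LYP-D3/TZVP in the gas phase (above the reactant as the data set optimised it on its own). For the balance of the two sides it gives a reaction energy in electronic energy at B3LYP-D3/TZVP in the gas phase (between the molecules of the two sides, each as the data set optimised it on its own) that comes to -1.3 kcal/mol. The back reaction meets a reverse barrier of 69.6 kcal/mol in electronic energy at B3LYP-D3/TZVP in the gas phase (above the product as the data set optimised it on its own).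

The verdicts can now be taken item by item. On the barrier: the blind forecast of 35.0 kcal/mol for the barrier in electronic energy at B3LYP-D3/TZVP in the gas phase (above the reactant as the data set optimised it on its own) lies 33.3 kcal/mol under the calculated value. On the forming bond: the blind forecast of 2.05 Å for C2-C3 at the transition state is 0.20 Å shorter than the calculated value. On the breaking bond: the forecast of 1.95 Å for N7-C2 is 0.06 Å shorter than the calculated value and counts as a hit. On the character of the saddle point: the blind forecast that the transition state would be central holds: the saddle point is central.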